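`CC[n:1]1[n:7][c:3](-c2cccc(OC)c2)[o:9][c:6]1=O`

The reactant is a five-membered ring. Around it run N1, N7, C3, O9 and C6. An ethyl group sits on N1 and a methoxyphenyl ring on C3. C6 is the carbonyl carbon, flanked by N1 and O9, and N7 links N1 to C3. As drawn, the reaction is `CC[n:1]1[n:7][c:3](-c2cccc(OC)c2)[o:9][c:6]1=O>>CC[N-:1][N+:7]#[C:3]c1cccc(OC)c1.O=[C:6]=[O:9]`.

The step drawn here, read from left to right, is a loss of carbon dioxide from a 1,3,4-oxadiazol-2(3H)-one to a nitrile imine.

Two ring bonds break, C3-O9 and N1-C6. C6 leaves with O9 as carbon dioxide, and N1, N7 and C3 stay joined in the nitrile imine.

From the structures one would expect the path to run in one stage, with both bonds changing within a single transition state. The forecaster reasoned that no intermediate could be stabilized between the two cleavages. The two bonds were not expected to be equivalent. The forecaster expected C3-O9 to lengthen well ahead of N1-C6. Stretching C3-O9 should build nitrilium character on C3 and N7, and the methoxyphenyl ring should stabilize that character through conjugation. Breaking N1-C6 first would leave an acylium-like C6 and an anion on N1, and the forecaster judged that arrangement far less comfortable. The forecaster reasoned that the step would be uphill because a high-energy nitrile imine would form from a ring with two strong bonds. The transition state should therefore resemble the products and lie late on the path, with both bonds stretched. The aryl and alkyl groups on the nitrile imine should lower the cost only moderately.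

Throughout, energies are given in electronic energy at B3LYP-D3(BJ)/def2-SVP in the gas phase, unless something else is named, and a barrier is counted from the minimum at the reactant end of the path. Likewise, the bond orders are of Wiberg's kind, in the IAO basis.

Take C3-O9 and N1-C6 as the pair to watch. In the calculation, at 24% of the stretch of the path in which the bonds change the electronic energy at B3LYP-D3(BJ)/def2-SVP in the gas phase is 42.8 kcal/mol above the minimum at the reactant end of the path, with C3-O9 at 1.95 Å (bond order 0.58), N1-C6 at 1.46 Å (0.94).

Where on the path does the transition state lie? The transition state comes at 54% of the stretch of the path in which the bonds change. Again C3-O9 and N1-C6 are the bonds to read. By the computed path, at 54% of the stretch of the path in which the bonds change the electronic energy at B3LYP-D3(BJ)/def2-SVP in the gas phase is 54.2 kcal/mol above the minimum at the reactant end of the path, with C3-O9 at 2.48 Å (bond order 0.11), N1-C6 at 1.66 Å (0.63). The point at 54% of that stretch is not the path's end: its energy stands 11.4 kcal/mol above the minimum at the product end of the path. The step as a whole carries a 42.8 kcal/mol reaction energy in electronic energy between the minima at the two ends of the path at B3LYP-D3(BJ)/def2-SVP in the gas phase.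

Do C3-O9 and N1-C6 change together or one after the other? C3-O9 is half changed at 27% of the stretch of the path in which the bonds change, and N1-C6 is half changed at 57% of that stretch. C3-O9 is further along than N1-C6 at the transition state. On the sequence, the blind forecast that C3-O9 would change before N1-C6 along the path holds: along the path C3-O9 changes before N1-C6. The forecast that the path would run in one stage holds: along the path the bonds change in one stage. For the place of the saddle point, the blind forecast that the transition state would be late holds: the two breaking bonds have made 68% of their change in bond order at the transition state, on average: by that measure (under 40% early, over 60% late) it is late; where it lies on the way, in per cent of the stretch, is another measure.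

How high is the climb? The calculation gives a barrier in electronic energy above the minimum at the reactant end of the path at ωB97M-V/def2-TZVP//B3LYP-D3(BJ)/def2-SVP in the gas phase that comes to 60.1 kcal/mol. The path itself carries a barrier in electronic energy above the minimum at the reactant end of the path at B3LYP-D3(BJ)/def2-SVP in the gas phase that comes to 54.2 kcal/mol. The blind forecast of 39.0 kcal/mol for the barrier in electronic energy above the minimum at the reactant end of the path at B3LYP-D3(BJ)/def2-SVP in the gas phase was 15.2 kcal/mol too low.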